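`COC(=O)[C:9]#[N+:4][O-:8].FC(F)(F)Oc1ccc([C:1]#[N:2])cc1`

Two bonds have to be made in this step, C9-N2 and O8-C1, and the drawing marks none as broken: `COC(=O)[C:9]#[N+:4][O-:8].FC(F)(F)Oc1ccc([C:1]#[N:2])cc1>>COC(=O)[c:9]1[n:4][o:8][c:1](-c2ccc(OC(F)(F)F)cc2)[n:2]1`. As drawn, from left to right, this step is a 1,3-dipolar cycloaddition of a nitrile oxide to a cyano group. The nitrile oxide `COC(=O)[C:9]#[N+:4][O-:8]` carries the ester group on C9, and the chain runs on through N4 to O8. The other molecule, `[N:2]#[C:1]c1ccc(OC(F)(F)F)cc1`, brings the cyano group, C1 and N2, on a benzene ring with a trifluoromethoxy group in the para position. With C9 joined to N2 and O8 joined to C1, the five atoms C9, N4, O8, C1 and N2 make one ring, and that ring is the product `COC(=O)c1noc(-c2ccc(OC(F)(F)F)cc2)n1`.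

As someone who runs reactions, I want one number for how hard this is. Which number, though? How high is the barrier, how far does it move with the kind of energy, and from where does the count start?

Unless the sentence names something else, read every energy as electronic energy at ωB97M-V/def2-TZVP on geometries from B3LYP-D3(BJ)/def2-SVP in the gas phase and every barrier as measured from the separated molecules. On those terms the saddle point comes out with a 13.9 kcal/mol barrier at ωB97M-V/def2-TZVP//B3LYP-D3(BJ)/def2-SVP in the gas phase, in electronic energy, above the separated molecules.

Now walk along the kinds of energy, one correction at a time. With zero-point energy included, the calculation has a 14.2 kcal/mol barrier at ωB97M-V/def2-TZVP//B3LYP-D3(BJ)/def2-SVP in the gas phase, in electronic energy with zero-point energy, above the separated molecules. Enthalpy brings a 14.0 kcal/mol barrier at ωB97M-V/def2-TZVP//B3LYP-D3(BJ)/def2-SVP in the gas phase, in enthalpy, above the separated molecules. Free energy is next, and here the step shows a 26.7 kcal/mol barrier at ωB97M-V/def2-TZVP//B3LYP-D3(BJ)/def2-SVP in the gas phase, in free energy (harmonic, 1 atm), above the separated molecules. Treating the low modes after Grimme gives a 28.1 kcal/mol barrier at ωB97M-V/def2-TZVP//B3LYP-D3(BJ)/def2-SVP in the gas phase, in free energy (low modes after Grimme, 1 atm), above the separated molecules.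

The standard state is the fixed concentration or pressure at which each species is taken to stand when a free energy is quoted; for dissolved molecules that is a set molarity, for gases a set pressure. On the molar footing the harmonic treatment gives a 24.8 kcal/mol barrier at ωB97M-V/def2-TZVP//B3LYP-D3(BJ)/def2-SVP in the gas phase, in free energy (harmonic, 1 M), above the separated molecules. The Grimme treatment on that same footing gives a 26.2 kcal/mol barrier at ωB97M-V/def2-TZVP//B3LYP-D3(BJ)/def2-SVP in the gas phase, in free energy (low modes after Grimme, 1 M), above the separated molecules.

All of those figures start from the two molecules apart. They can also lie together as a complex at the reactant end of the path, and that minimum is a second place to start the count. From the complex the saddle point has a 20.0 kcal/mol barrier at ωB97M-V/def2-TZVP//B3LYP-D3(BJ)/def2-SVP in the gas phase, in electronic energy, above the complex of the two partners. In free energy the same start brings a 21.3 kcal/mol barrier at ωB97M-V/def2-TZVP//B3LYP-D3(BJ)/def2-SVP in the gas phase, in free energy (harmonic, 1 atm), above the complex of the two partners.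

Where does the step lead? This step has a reaction energy of -54.8 kcal/mol at ωB97M-V/def2-TZVP//B3LYP-D3(BJ)/def2-SVP in the gas phase, in electronic energy, between the minima at the two ends of the path. It also has a reaction energy of -48.1 kcal/mol at B3LYP-D3(BJ)/def2-SVP in the gas phase, in electronic energy, between the minima at the two ends of the path.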